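From `FC[C:5]#[CH:7].C[S:6][OH:2]>>C[S@:6](/[CH:7]=[CH:5]/CF)=[O:2]`, the two bonds to make are C5-H2 and C7-S6, and the one bond to break is O2-H2. As drawn, from left to right, this step is a syn addition of a sulfenic acid to an alkyne over five centres, giving the vinyl sulfoxide. The alkyne is `[CH:7]#[C:5]CF`: C7 is its end carbon and carries a hydrogen, and C5 carries a fluoromethyl group. The sulfenic acid is `C[S:6][OH:2]`, with a methyl group on S6 and H2 on O2. C5-C7, a triple bond in the alkyne, is drawn as a double bond in the product `C[S@@:6](=[O:2])/[CH:7]=[CH:5]/CF`, and the sulfur-oxygen bond, single in the acid, is drawn double there. Across the new carbon-carbon double bond, S6 and H2 stand on the same side, and the fluoromethyl group stands opposite S6. In the product, S6 bears the methyl group, O2 and C7, and is drawn as a stereocentre. Each barrier stands above the separated molecules; all barriers rest on electronic energies from B3LYP-D3(BJ)/def2-SVP; a solvent model enters by single points alone, on the geometries optimised in the gas phase. In the gas phase this step's barrier is 5.8 kcal/mol; in a conductor-like polarizable continuum model of acetonitrile it is 8.5 kcal/mol, and the shift is +2.7 kcal/mol. With 338 steps of this class counted, the same change of medium shifts the barrier by +3.0 kcal/mol in the median, and by +2.3 kcal/mol to +3.7 kcal/mol in eight of ten; this step, itself counted, lies within that span. Where a further step of this class comes in, the barrier in the conductor-like model of acetonitrile is estimated as the one in the gas phase plus 3.0 kcal/mol; the margin that goes with the estimate is 0.7 kcal/mol, the span's greatest distance from the median; the margin is as wide as the shift scatters in the class and says nothing of a model's accuracy. On the present step 5.8 kcal/mol plus 3.0 kcal/mol comes out at 8.8 kcal/mol; in the conductor-like model of acetonitrile the calculation finds 8.5 kcal/mol; the two lie 0.3 kcal/mol apart, inside the margin; without the 3.0 kcal/mol of the rule the gap is 2.7 kcal/mol.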